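`C[C:1]1=[CH:7][C:3](=O)[C@:9]1(C)c1ccncc1`

I read the ring atoms one by one. C9 carries a methyl group and a pyridyl ring. C3 carries the carbonyl oxygen and is bonded to C9 and C7. C1 carries a methyl group and is double-bonded to C7. C7 carries one hydrogen. The whole step as drawn is `C[C:1]1=[CH:7][C:3](=O)[C@:9]1(C)c1ccncc1>>C/[C:1]([CH:7]=[C:3]=O)=[C:9](/C)c1ccncc1`.

I compare the two sides. The reactant has a four-membered ring. The product has no such ring, and the pyridyl ring stays in place. C3-C9 breaks. C3-C7 rises to a double bond. C1-C9 rises to a double bond. C7-C1 drops to a single bond. That is my bond list, and I commit to it. As drawn, from left to right, this step is an electrocyclic ring opening of a cyclobutenone to a vinylketene.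

What does this cost? The forecaster expected the pyridyl ring on C9 to stabilize the partial radical or cationic character along the stretched bond. It reasoned that the same ring would conjugate with the new double bond in the product. The forecaster judged the tetrasubstituted alkene in the product to be favorable. The forecaster thought that a ketene would be less stable than an ordinary carbonyl. It argued that the aryl and alkyl substitution would nearly cancel that penalty. The opening should still end uphill. The barrier should be lower than in the unsubstituted ring.

Those are expectations. I want a number now, so I fix the convention. The level is ωB97M-V/def2-TZVP//B3LYP-D3(BJ)/def2-SVP in the gas phase and the energies are given in electronic energy, unless something else is named; a barrier is counted from the minimum at the reactant end of the path. For this opening the calculation gives a barrier of 29.4 kcal/mol in electronic energy above the minimum at the reactant end of the path at ωB97M-V/def2-TZVP//B3LYP-D3(BJ)/def2-SVP in the gas phase. The blind forecast of 27.0 kcal/mol for the barrier in electronic energy above the minimum at the reactant end of the path at ωB97M-V/def2-TZVP//B3LYP-D3(BJ)/def2-SVP in the gas phase came out 2.4 kcal/mol too low.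

I write that down and move on. I hold the geometries fixed and change the method. The barrier in electronic energy above the minimum at the reactant end of the path in the gas phase, always with the saddle point and the minima on both sides as optimised at B3LYP-D3(BJ)/def2-SVP, comes to 24.7 kcal/mol at B3LYP-D3(BJ)/def2-SVP, 28.9 kcal/mol at M06-2X/6-31G(d), 30.5 kcal/mol at ωB97X-D/6-311+G(d,p), 29.8 kcal/mol at ωB97X-D/def2-TZVP and 29.4 kcal/mol at ωB97M-V/def2-TZVP. Now I measure each shift from the level of the geometries. Going from B3LYP-D3(BJ)/def2-SVP to M06-2X/6-31G(d)//B3LYP-D3(BJ)/def2-SVP, in electronic energy in the gas phase, raises the barrier, counted from the minimum at the reactant end of the path, by 4.2 kcal/mol. Next, going from B3LYP-D3(BJ)/def2-SVP to ωB97X-D/6-311+G(d,p)//B3LYP-D3(BJ)/def2-SVP, in electronic energy in the gas phase, raises the barrier, counted from the minimum at the reactant end of the path, by 5.8 kcal/mol. Then going from B3LYP-D3(BJ)/def2-SVP to ωB97X-D/def2-TZVP//B3LYP-D3(BJ)/def2-SVP, in electronic energy in the gas phase, raises the barrier, counted from the minimum at the reactant end of the path, by 5.1 kcal/mol.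

One variation remains, the surrounding medium. I take the polar continuum pair to begin with. Going from the gas phase to a conductor-like polarizable continuum model of acetonitrile at B3LYP-D3(BJ)/def2-SVP, in electronic energy, raises the barrier, counted from the minimum at the reactant end of the path, by 1.6 kcal/mol. Next, going from the gas phase to the SMD (solvation model based on density) continuum model of acetonitrile at B3LYP-D3(BJ)/def2-SVP, in electronic energy, raises the barrier, counted from the minimum at the reactant end of the path, by 1.6 kcal/mol. I turn to the second solvent. Going from the gas phase to a conductor-like polarizable continuum model of toluene at B3LYP-D3(BJ)/def2-SVP, in electronic energy, moves the barrier, counted from the minimum at the reactant end of the path, by 0.9 kcal/mol, which counts as about the same. Then going from the gas phase to the SMD (solvation model based on density) continuum model of toluene at B3LYP-D3(BJ)/def2-SVP, in electronic energy, moves the barrier, counted from the minimum at the reactant end of the path, by 0.9 kcal/mol, which counts as about the same.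

Where does the step lead? I go to the far end of the path. The step has a -0.2 kcal/mol reaction energy in electronic energy between the minima at the two ends of the path at B3LYP-D3(BJ)/def2-SVP in the gas phase. The opening shows a 2.2 kcal/mol reaction energy in electronic energy between the minima at the two ends of the path at ωB97M-V/def2-TZVP//B3LYP-D3(BJ)/def2-SVP in the gas phase. The blind forecast of 3.0 kcal/mol for the reaction energy in electronic energy between the minima at the two ends of the path at ωB97M-V/def2-TZVP//B3LYP-D3(BJ)/def2-SVP in the gas phase came out 0.8 kcal/mol too high, which counts as a hit.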